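The forecaster worked from the drawn structures, the bonds that change, the level, the medium and the question asked. It saw no number of the calculation, neither energy nor length nor charge.

The reaction as drawn is `O=[c:3]1[o:9][n:8][c:4](-[c:6]2ccc(-c3ccccc3)s2)[o:5]1>>O=[C:3]=[O:9].c1ccc(-c2cc[c:6]([N:8]=[C:4]=[O:5])s2)cc1`. As drawn, from left to right, this step is a loss of carbon dioxide from a dioxazolone to an isocyanate (the Lossen type).

The reactant `O=[c:3]1[o:9][n:8][c:4](-[c:6]2ccc(-c3ccccc3)s2)[o:5]1` holds a five-membered ring of C3, O9, N8, C4 and O5. C3 bears an exocyclic oxygen, and C4 is joined through C6 to a thiophene ring that carries a phenyl ring at its far position. The products are carbon dioxide, `O=[C:3]=[O:9]`, and the isocyanate `[O:5]=[C:4]=[N:8][c:6]1ccc(-c2ccccc2)s1`. Three bonds break, N8-O9, C3-O5 and C6-C4, and one forms, C6-N8.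

The forecaster reasoned that the ring had to be torn open against a weak nitrogen-oxygen bond and a moderately strong carbon-oxygen bond. It pictured the thienyl group swinging across a nitrogen that was becoming electron-poor. The forecaster reasoned that the electron-rich thiophene should stabilise positive character at C6 during the slide from C4 to N8. The sulfur lone pair and the conjugated phenyl ring were both expected to feed into this. The forecaster judged that this help should bring the barrier down.

For the geometry, the forecaster expected C3-O5 to be well stretched as carbon dioxide began to leave. It reasoned that the migration would have only started and that C6-C4 would be stretched moderately. C6 was expected to stay closer to C4 than to N8. The forecaster concluded that the transition state would be central, with bond breaking advanced and the migration unfinished.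

The exocyclic carbon-carbon bond comes first in the geometry. The path opens with C6-C4 at 1.44 Å at the reactant end of the path and reaches C6-C4 at 1.50 Å at the transition state. The forecast of 1.65 Å for C6-C4 is 0.15 Å longer than the calculated value and counts as a hit.

In the ring, the carbon-oxygen bond that leaves carbon dioxide free runs from C3-O5 at 1.38 Å at the reactant end of the path to C3-O5 at 2.01 Å at the transition state. The forecast of 1.95 Å for C3-O5 is 0.06 Å shorter than the calculated value and counts as a hit.

Two bonds of the migration remain to be read. The nitrogen-oxygen bond runs from N8-O9 at 1.41 Å at the reactant end of the path to N8-O9 at 1.96 Å at the transition state. The new carbon-nitrogen bond appears as C6-N8 at 2.10 Å and ends as C6-N8 at 1.37 Å at the product end of the path.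

Lengths alone leave open how much of each bond survives. Bond orders are Wiberg bond orders in the IAO basis and charges are IAO charges, at B3LYP-D3(BJ)/def2-SVP. The bond order of C6-C4 at the transition state, 0.91, is larger than that of N8-O9, 0.34, and the bond order of C3-O5 at the transition state, 0.26, is smaller than that of N8-O9, 0.34. The new bond to nitrogen carries a bond order of 0.21 for C6-N8 at the transition state. Two other carbon-oxygen bonds come with a bond order of 1.64 for O9-C3 and a bond order of 1.45 for C4-O5.

How far has each bond come? N8-O9 has covered 66% of the way to its product bond order, and C3-O5 has covered 73% of the way to its product bond order. C6-C4 has covered 18% of the way to its product bond order, and C6-N8 has covered 17% of the way to its product bond order. On average the four forming and breaking bonds stand at 44% of their change in bond order, and the calculation has a synchronicity of 0.61 at the transition state. The blind forecast that the transition state would be central holds: this is a central transition state. Along the path the bonds change in one stage.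

The two ring oxygens carry charges worth setting side by side. One shows -0.30 e on O5 at the reactant end of the path and then -0.45 e on O5 at the transition state. The other shows -0.21 e on O9 at the reactant end of the path and then -0.32 e on O9 at the transition state.

The energies remain. Barriers are counted from the reactant at its lowest located minimum; unless something else is named they are given in electronic energy with zero-point energy, in the gas phase, at ωB97M-V/def2-TZVP//B3LYP-D3(BJ)/def2-SVP. The overall step comes with a reaction energy in electronic energy with zero-point energy between the separate, relaxed molecules of the two sides at ωB97M-V/def2-TZVP//B3LYP-D3(BJ)/def2-SVP in the gas phase that comes to -38.0 kcal/mol.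

Next, the medium. Going from the gas phase to the SMD (solvation model based on density) continuum model of acetonitrile at B3LYP-D3(BJ)/def2-SVP, in electronic energy, lowers the barrier, counted from the reactant at its lowest located minimum, by 1.3 kcal/mol. Going from the gas phase to the SMD (solvation model based on density) continuum model of toluene at B3LYP-D3(BJ)/def2-SVP, in electronic energy, moves the barrier, counted from the reactant at its lowest located minimum, by 0.7 kcal/mol, which counts as about the same.

Now the climb itself, across the levels. With the saddle point and the minima on both sides kept as optimised at B3LYP-D3(BJ)/def2-SVP, the barrier in electronic energy with zero-point energy above the reactant at its lowest located minimum in the gas phase comes to 37.3 kcal/mol at B3LYP-D3(BJ)/def2-SVP, 36.1 kcal/mol at B3LYP-D3(BJ)/6-31G(d), 39.1 kcal/mol at ωB97X-D/6-311+G(d,p), 45.2 kcal/mol at ωB97X-D/def2-SVP and 41.2 kcal/mol at ωB97M-V/def2-TZVP. The blind forecast of 32.0 kcal/mol for the barrier in electronic energy with zero-point energy above the reactant at its lowest located minimum at ωB97M-V/def2-TZVP//B3LYP-D3(BJ)/def2-SVP in the gas phase lies 9.2 kcal/mol under the calculated value.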